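`C1CC12[CH:3]=[CH:5][CH:4]=[CH:2]2.CCOC[CH:1]=[O:9]`

The bonds at stake are C3-C1 and C2-O9, and we draw the step that holds them: `C1CC12[CH:3]=[CH:5][CH:4]=[CH:2]2.CCOC[CH:1]=[O:9]>>CCOC[C@@H:1]1[C@H:3]2C3(CC3)[C@H:2]([CH:4]=[CH:5]2)[O:9]1`. Let us read the board slowly. C3-C1 forms, and C2-O9 forms. C1-O9 drops to a single bond, C3-C5 drops to a single bond and C4-C2 drops to a single bond, while C5-C4 rises to a double bond. On the left we have `[CH:5]1=[CH:3]C2([CH:2]=[CH:4]1)CC2`, a five-membered carbon ring with a three-membered ring on its spiro carbon, and C2 and C3 are both joined to that spiro carbon. Its partner is `CCOC[CH:1]=[O:9]`, where C1 carries the ethoxymethyl group and a double bond to O9. In the product, `CCOC[C@H:1]1[O:9][C@H:2]2[CH:4]=[CH:5][C@@H:3]1C21CC1`, the atoms C1, O9, C2, C4, C5 and C3 make up a six-membered ring. As drawn, from left to right, this step is a hetero-Diels-Alder reaction of a diene with a heterodienophile.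

At the saddle point the reacting atoms form a ring of six atoms, and the shape is endo. We optimise that saddle point and the minima on both sides at B3LYP-D3(BJ)/def2-SVP, and every other level we use is a single point on those geometries. How high is this saddle point, and how far does the number differ from level to level? Here the level is B3LYP-D3(BJ)/def2-SVP in the gas phase, energies are told in electronic energy and a barrier is measured from the separated molecules, save where something else is named.

Let us take the shifts one by one, and begin with the level that keeps the basis set of the geometry's own level. There, set against B3LYP-D3(BJ)/def2-SVP, PBE0-D3(BJ)/def2-SVP//B3LYP-D3(BJ)/def2-SVP lowers the barrier, counted from the separated molecules, by 3.1 kcal/mol; both barriers are in electronic energy in the gas phase. We keep that basis set and change the functional again, and set against B3LYP-D3(BJ)/def2-SVP, ωB97X-D/def2-SVP//B3LYP-D3(BJ)/def2-SVP raises the barrier, counted from the separated molecules, by 2.2 kcal/mol; both barriers are in electronic energy in the gas phase. Now we hold that functional and change the basis set: set against B3LYP-D3(BJ)/def2-SVP, ωB97X-D/6-311+G(d,p)//B3LYP-D3(BJ)/def2-SVP raises the barrier, counted from the separated molecules, by 4.9 kcal/mol; both barriers are in electronic energy in the gas phase. The remaining level differs in functional and in basis set, and set against B3LYP-D3(BJ)/def2-SVP, M06-2X/6-31G(d)//B3LYP-D3(BJ)/def2-SVP raises the barrier, counted from the separated molecules, by 1.3 kcal/mol; both barriers are in electronic energy in the gas phase.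

Now we write the barriers themselves on the board, in the same order of levels. The geometry's own level has a barrier of 16.7 kcal/mol in electronic energy above the separated molecules at B3LYP-D3(BJ)/def2-SVP in the gas phase. Our next entry is a barrier of 13.6 kcal/mol in electronic energy above the separated molecules at PBE0-D3(BJ)/def2-SVP//B3LYP-D3(BJ)/def2-SVP in the gas phase. Beneath it we write a barrier of 18.9 kcal/mol in electronic energy above the separated molecules at ωB97X-D/def2-SVP//B3LYP-D3(BJ)/def2-SVP in the gas phase. The entry after that is a barrier of 21.6 kcal/mol in electronic energy above the separated molecules at ωB97X-D/6-311+G(d,p)//B3LYP-D3(BJ)/def2-SVP in the gas phase. The column closes with a barrier of 18.0 kcal/mol in electronic energy above the separated molecules at M06-2X/6-31G(d)//B3LYP-D3(BJ)/def2-SVP in the gas phase.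

What about the two ends of the step, the separate molecules on the left and the product on the right? We keep the same order of levels. The geometry's own level has a -7.7 kcal/mol reaction energy in electronic energy between the separate, relaxed molecules of the two sides at B3LYP-D3(BJ)/def2-SVP in the gas phase. Our next entry is a -16.2 kcal/mol reaction energy in electronic energy between the separate, relaxed molecules of the two sides at PBE0-D3(BJ)/def2-SVP//B3LYP-D3(BJ)/def2-SVP in the gas phase. Beneath it stands a -12.8 kcal/mol reaction energy in electronic energy between the separate, relaxed molecules of the two sides at ωB97X-D/def2-SVP//B3LYP-D3(BJ)/def2-SVP in the gas phase. Then we write a -7.6 kcal/mol reaction energy in electronic energy between the separate, relaxed molecules of the two sides at ωB97X-D/6-311+G(d,p)//B3LYP-D3(BJ)/def2-SVP in the gas phase. This column closes with a -13.4 kcal/mol reaction energy in electronic energy between the separate, relaxed molecules of the two sides at M06-2X/6-31G(d)//B3LYP-D3(BJ)/def2-SVP in the gas phase.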